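`O=[S:3]1(=O)[CH2:2][CH:7]=[C:9](Cl)[C@H:5]1c1ccccc1`

One position varies in this series: C9 of a five-membered ring, where the group is chloro, methoxymethyl, cyclopropyl, oxazol-2-yl, methoxycarbonyl, fluoro or ethyl. The ring runs S3, C2, C7, C9, C5 and back to S3. S3 carries two oxygen atoms, C2 is a methylene carbon, C7 carries one hydrogen and is double-bonded to C9, and C5 carries a phenyl group and one hydrogen. The chloro member, with its labels, is `O=[S:3]1(=O)[CH2:2][CH:7]=[C:9](Cl)[C@H:5]1c1ccccc1`. In every member the same change is drawn, here for the chloro member: `O=[S:3]1(=O)[CH2:2][CH:7]=[C:9](Cl)[C@H:5]1c1ccccc1>>O=[S:3]=O.Cl/[C:9]([CH:7]=[CH2:2])=[CH:5]/c1ccccc1`. C2-S3 and C5-S3 break, and S3 leaves with its two oxygen atoms as sulfur dioxide. C2-C7 rises to a double bond, C9-C5 rises to a double bond, and C7-C9 drops to a single bond. What remains of the ring is a four-carbon chain with two double bonds, for the chloro member the diene `C=C/C(Cl)=C\c1ccccc1`.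

The varied group stands on an atom that has no bond to S3. The neighbours of C9 are C7 and C5, and C2 lies two bonds from C9 by way of C7. The two carbons bonded to S3 differ from each other in every member: C5 bears the phenyl group and stands beside C9, while C2 bears two hydrogens. As drawn, the seven members fall into three groups by the atom bound to C9. In the chloro and fluoro members it is a halogen. In the methoxymethyl, cyclopropyl and ethyl members it is a carbon with single bonds alone. In the oxazol-2-yl member, `O=S1(=O)CC=C(c2ncco2)[C@@H]1c1ccccc1`, and the methoxycarbonyl member, `COC(=O)C1=CCS(=O)(=O)[C@H]1c1ccccc1`, it is a carbon that itself carries two heteroatoms: the ring nitrogen and ring oxygen in one, the two ester oxygens in the other.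

How high is the barrier for each group on C9, and which other quantity changes along with it? What follows is electronic energy at ωB97M-V/def2-TZVP on geometries from B3LYP-D3(BJ)/def2-SVP in the gas phase wherever nothing else is named, with each barrier counted from the reactant at its lowest located minimum. The barrier in electronic energy above the reactant at its lowest located minimum at ωB97M-V/def2-TZVP//B3LYP-D3(BJ)/def2-SVP in the gas phase for the chloro member, 34.7 kcal/mol, and that for the methoxymethyl member, 34.9 kcal/mol, are about the same. Two ring groups on C9 come next: the barrier in electronic energy above the reactant at its lowest located minimum at ωB97M-V/def2-TZVP//B3LYP-D3(BJ)/def2-SVP in the gas phase for the cyclopropyl member, 35.7 kcal/mol, is higher than that for the oxazol-2-yl member, 34.0 kcal/mol. The next pair sets a halogen beside a saturated chain: the barrier in electronic energy above the reactant at its lowest located minimum at ωB97M-V/def2-TZVP//B3LYP-D3(BJ)/def2-SVP in the gas phase for the ethyl member, 36.4 kcal/mol, is higher than that for the fluoro member, 33.6 kcal/mol. The member with the ester group has a 33.6 kcal/mol barrier in electronic energy above the reactant at its lowest located minimum at ωB97M-V/def2-TZVP//B3LYP-D3(BJ)/def2-SVP in the gas phase for the methoxycarbonyl member. Over the seven groups the calculation gives a range of 2.8 kcal/mol between the lowest and the highest value of the barrier in electronic energy above the reactant at its lowest located minimum at ωB97M-V/def2-TZVP//B3LYP-D3(BJ)/def2-SVP in the gas phase in the series.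

Each reaction turns one molecule into two, and the energies of that change stand in rising order of the reaction energy in electronic energy between the separate, relaxed molecules of the two sides at ωB97M-V/def2-TZVP//B3LYP-D3(BJ)/def2-SVP in the gas phase: the fluoro member, 13.2 kcal/mol; the chloro member, 15.2 kcal/mol; the methoxymethyl member, 18.3 kcal/mol, and the oxazol-2-yl member, 18.6 kcal/mol, and the methoxycarbonyl member, 18.8 kcal/mol, and the cyclopropyl member, 19.2 kcal/mol, and the ethyl member, 19.3 kcal/mol, about the same. Does the reaction energy go along with the barrier here? Among the seven members, in five of the six pairs that differ in both, the lower barrier in electronic energy above the reactant at its lowest located minimum at ωB97M-V/def2-TZVP//B3LYP-D3(BJ)/def2-SVP in the gas phase goes with the lower reaction energy between the separate, relaxed molecules of the two sides, in the other one with the higher; in six further pairs the barrier differs though the reaction energy does not. Next comes the transition state itself. Charges are IAO charges and bond orders are Wiberg bond orders in the IAO basis, at B3LYP-D3(BJ)/def2-SVP. As to its place on the path, the transition state is central in all seven members. Do the two bonds to S3 stretch evenly there? The distance from S3 to C5, the carbon beside the varied group, stands in rising order of the length of C5-S3 at the transition state: the cyclopropyl member, 2.23 Å; the oxazol-2-yl member, 2.29 Å; the chloro member, 2.41 Å, and the ethyl member, 2.43 Å, and the fluoro member, 2.43 Å, and the methoxycarbonyl member, 2.44 Å, about the same; the methoxymethyl member, 2.48 Å. Does the C5-S3 distance go along with the barrier? Among the seven members, in four of the seven pairs that differ in both, the lower barrier in electronic energy above the reactant at its lowest located minimum at ωB97M-V/def2-TZVP//B3LYP-D3(BJ)/def2-SVP in the gas phase goes with the longer C5-S3 distance at the transition state, in the other three with the shorter: the two do not go one way together; in five further pairs the barrier differs though that distance does not. Now C2-S3, the other bond that breaks, group by group as drawn.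

With a halogen on C9 the calculation has C2-S3 measuring 2.30 Å at the transition state of the chloro member and C2-S3 measuring 2.26 Å at the transition state of the fluoro member. With a saturated carbon on C9 the optimised structures have C2-S3 measuring 2.24 Å at the transition state of the methoxymethyl member, C2-S3 measuring 2.43 Å at the transition state of the cyclopropyl member and C2-S3 measuring 2.29 Å at the transition state of the ethyl member. With the carbon that carries two heteroatoms they have C2-S3 measuring 2.39 Å at the transition state of the oxazol-2-yl member and C2-S3 measuring 2.27 Å at the transition state of the methoxycarbonyl member. Within a single member the two distances can also be compared. C5-S3 at the transition state of the cyclopropyl member, 2.23 Å, is shorter than C2-S3, 2.43 Å, and C2-S3 at the transition state of the oxazol-2-yl member, 2.39 Å, is longer than C5-S3, 2.29 Å. C2-S3 at the transition state of the methoxymethyl member, 2.24 Å, is shorter than C5-S3, 2.48 Å. Does the C2-S3 distance go along with the barrier? Among the seven members, in five of the six pairs that differ in both, the lower barrier in electronic energy above the reactant at its lowest located minimum at ωB97M-V/def2-TZVP//B3LYP-D3(BJ)/def2-SVP in the gas phase goes with the shorter C2-S3 distance at the transition state, in the other one with the longer; in six further pairs the barrier differs though that distance does not.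

A further quantity is the charge on C5, the ring carbon that carries the phenyl group. The two halogen members have -0.18 e on C5 at the transition state of the chloro member and -0.21 e on C5 at the transition state of the fluoro member. The members with a saturated carbon on C9 have -0.16 e on C5 at the transition state of the methoxymethyl member, -0.21 e on C5 at the transition state of the cyclopropyl member and -0.17 e on C5 at the transition state of the ethyl member. The two remaining members have -0.17 e on C5 at the transition state of the oxazol-2-yl member and -0.14 e on C5 at the transition state of the methoxycarbonyl member.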